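Before any energy is believed, what has to happen to the atoms? In `[NH:5]=[CH2:4].C/[C:1](=[N:9]/[H])[OH:6]>>[CH3:4][NH:5][OH:6].C[C:1]#[N:9]` two bonds form and two bonds break. C4-H9 forms and N5-O6 forms, so the hydrogen H9 and the hydroxyl oxygen O6 both end on the imine `[CH2:4]=[NH:5]`, one at each end of its double bond. H9-N9 breaks and O6-C1 breaks, and both of these atoms leave `[H]/[N:9]=[C:1](/C)[OH:6]`. What remains of that molecule is drawn as `C[C:1]#[N:9]`: C1-N9 rises to a triple bond. On the other side stands `[CH3:4][NH:5][OH:6]`, in which C4-N5 drops to a single bond. At the saddle point the reacting atoms form a ring of six atoms: C1, N9, H9, C4, N5 and O6.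

A sceptic's next question is what an energy for this step refers to. The convention comes before any number: the level is B3LYP-D3(BJ)/def2-SVP in the gas phase and the energies are given in electronic energy, unless something else is named; a barrier is counted from the separated molecules. The saddle point and the minima on both sides were optimised there, and every other level named below is a single point on those structures.

How far does the barrier depend on the level that is asked? And what part of it is the dispersion term? The dispersion term has its own entry: at B3LYP-D3(BJ)/def2-SVP, in electronic energy, the D3(BJ) dispersion term lowers the barrier, counted from the separated molecules, by 3.5 kcal/mol.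

What does a change of level on the same structures do? For the next level in the row, set against B3LYP-D3(BJ)/def2-SVP, M06-2X/def2-TZVP//B3LYP-D3(BJ)/def2-SVP raises the barrier, counted from the separated molecules, by 13.4 kcal/mol, both in electronic energy in the gas phase. For the one after it, set against B3LYP-D3(BJ)/def2-SVP, ωB97M-V/def2-TZVP//B3LYP-D3(BJ)/def2-SVP raises the barrier, counted from the separated molecules, by 10.8 kcal/mol, both in electronic energy in the gas phase.

With the shifts told, how high is the barrier itself at each level? Here the answer is that, keeping the structures of the saddle point and of the minima on both sides as B3LYP-D3(BJ)/def2-SVP gave them, the barrier in electronic energy above the separated molecules in the gas phase is 84.7 kcal/mol at B3LYP-D3(BJ)/def2-SVP, 88.2 kcal/mol at B3LYP/def2-SVP, 98.1 kcal/mol at M06-2X/def2-TZVP and 95.5 kcal/mol at ωB97M-V/def2-TZVP.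

One question is left: what does the step cost or give back between its two sides? The geometry's own level yields a reaction energy of 29.5 kcal/mol in electronic energy between the separate, relaxed molecules of the two sides at B3LYP-D3(BJ)/def2-SVP in the gas phase. With the dispersion term left out there is a reaction energy of 28.9 kcal/mol in electronic energy between the separate, relaxed molecules of the two sides at B3LYP/def2-SVP//B3LYP-D3(BJ)/def2-SVP in the gas phase. The third level in the row has a reaction energy of 26.7 kcal/mol in electronic energy between the separate, relaxed molecules of the two sides at M06-2X/def2-TZVP//B3LYP-D3(BJ)/def2-SVP in the gas phase. The fourth comes out with a reaction energy of 27.6 kcal/mol in electronic energy between the separate, relaxed molecules of the two sides at ωB97M-V/def2-TZVP//B3LYP-D3(BJ)/def2-SVP in the gas phase.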